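`n1c([c:6]c(N2C[C@H]([C@H](Oc3ccc(N4N=C(C(F)(F)F)[C@H]([C@@H]4CC(=O)O)C)cc3)CC2)C)c(Cl)c1)OC[CH:1]=[CH2:2]`

Which bonds have to be made and broken between C6, C2 and C1? Read them off the step as drawn: `n1c([c:6]c(N2C[C@H]([C@H](Oc3ccc(N4N=C(C(F)(F)F)[C@H]([C@@H]4CC(=O)O)C)cc3)CC2)C)c(Cl)c1)OC[CH:1]=[CH2:2]>>N1=C(C(F)(F)F)[C@@H](C)[C@@H](N1c1ccc(cc1)O[C@@H]1CCN(C[C@H]1C)c1c(cnc2[c:6]1[CH2:2][CH:1]CO2)Cl)CC(=O)O`. As drawn, the step is a closure of a six-membered ring by an aryl radical at an allyl group.

In the reactant, C6 is a ring carbon with an open valence, and C2 is the methylene end of the allyl group, doubly bonded to C1. One bond forms, C2-C6, and none breaks. C2-C1 becomes a single bond. In the product, C1 carries the open valence and belongs to the new ring.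

What sits next to the reacting atoms? C6 has two ring neighbours: one carries the oxygen of the allyl group, the other carries the nitrogen of the piperidine ring. A chlorine stands on the ring carbon beyond that nitrogen-bearing carbon. C1 is joined to the methylene group on the oxygen, and C2 bears hydrogens alone.

How close do C2 and C6 come at the transition state, and how far has C2-C1 stretched there? The calculation finds C2-C6 measuring 2.28 Å at the saddle point; set beside it a C2-C6 distance of 1.51 Å at the path's product end. The bond from C2 to C1 shows C2-C1 of length 1.32 Å at the reactant end of the path, a C2-C1 distance of 1.35 Å at the transition state and a C2-C1 distance of 1.49 Å at the path's product end.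

Now, how high is the barrier to this closure? For the energies, the scale is gas-phase electronic energy, from the reactant-side minimum. Coordinates and energies were obtained with OrbMol v2, which is a neural network potential. The closure of the ring faces a 7.8 kcal/mol barrier. And where does the step finish? It comes out with a reaction energy of -33.1 kcal/mol, from the first minimum to the last. The path was traced from a single starting conformer. The potential mimics ωB97M-V in def2-TZVPD.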